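`CC[C@@:9]1(C(F)F)[CH2:7][C:3](=O)[O:6]1`

Which bonds among C3, O6, C7 and C9 have to break, and which have to become double, is read from the labels in `CC[C@@:9]1(C(F)F)[CH2:7][C:3](=O)[O:6]1>>CC[C:9](C(F)F)=[O:6].O=[C:3]=[CH2:7]`. As drawn, from left to right, this step is a [2+2] cycloreversion of a beta-lactone to a ketene and a carbonyl compound. The reactant, `CC[C@@:9]1(C(F)F)[CH2:7][C:3](=O)[O:6]1`, holds a four-membered ring of C3, C7, C9 and O6. In that ring C3 is the carbonyl carbon; its exocyclic oxygen carries no label and keeps its double bond to C3 on both sides of the arrow. O6 is the ring oxygen, singly bonded to C3 and to C9. C7 is a methylene carbon between C3 and C9. C9 is the substituted ring carbon: beyond O6 and C7 it bears an ethyl group and a difluoromethyl group, which gives it four different neighbours, and the drawing fixes its configuration. Two single bonds of the ring break, C7-C9 and O6-C3. These two share no atom, so the ring divides into two fragments, one holding C3 and C7, the other holding C9 and O6. No bond forms between atoms that are unbonded in the reactant, and no hydrogen passes from one fragment to the other. The two ring bonds that survive change their order: C7-C3 rises to a double bond, and C9-O6 rises to a double bond. The fragment with C3 and C7 is the ketene `[CH2:7]=[C:3]=O`, in which C3 bears two double bonds, one to C7 and one to the oxygen, and C7 is a methylene end. The fragment with C9 and O6 is the ketone `CC[C:9](=[O:6])C(F)F`, in which O6 is a carbonyl oxygen with C9 as its sole neighbour, and C9, still bearing the ethyl and difluoromethyl groups, has three neighbours and is no stereocentre. B3LYP-D3(BJ)/def2-SVP for energies, geometries and harmonic frequencies alike, an ideal gas at 298.15 K and 1 atm; in this class one molecule passes through the saddle point, and barriers count from the reactant at its lowest located minimum. From electronic to Gibbs free energy a barrier adds three changes: zero-point energy, thermal enthalpy, and entropy times minus the temperature. This reaction's barrier: 56.1 kcal/mol in electronic energy, 52.4 kcal/mol in free energy; the correction is -3.7 kcal/mol. The entropy term alone comes to -1.1 kcal/mol: a single molecule keeps its translation and nearly all its rotation on the way to the saddle point. Over 166 counted reactions of the class: a median of -3.4 kcal/mol, -4.2 kcal/mol to -2.7 kcal/mol for four in five; here it lies inside that range. Among these reactions a correction of -3.4 kcal/mol brought the electronic barrier to the one in free energy, within a margin of 0.8 kcal/mol, in at least four cases in five. 56.1 kcal/mol less 3.4 kcal/mol leaves 52.7 kcal/mol; computed: 52.4 kcal/mol; the gap, 0.3 kcal/mol, lies inside the margin.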